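The bonds to be made and broken, atom by atom, can be read from the drawing: `CS[C:4](=[S:2])[O:1][CH2:6][C@@H:9](C)c1ccc(F)cc1>>CS[C:4]([SH:2])=[O:1].C[C:9](c1ccc(F)cc1)=[CH2:6]`. As drawn, from left to right, this step is a Chugaev elimination. H9-S2 forms on the product side. H9-C9 breaks, and C6-O1 breaks as well. H9 passes from C9 to S2, and O1 leaves C6 to stay with C4. One molecule on the left gives two on the right.

The starting material, `CS[C:4](=[S:2])[O:1][CH2:6][C@@H:9](C)c1ccc(F)cc1`, is a xanthate ester. C4 is its thiocarbonyl carbon: it carries S2 through a double bond, O1 through a single bond, and a methylthio group. O1 is also bonded to C6, a methylene carbon, and C6 is bonded to C9. C9 carries H9, a methyl group and a para-fluorophenyl ring, with the fluorine para to the ring carbon attached to C9. As drawn, C9 is a stereocentre.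

The first product, `CS[C:4](=[O:1])[SH:2]`, is the sulfur-containing fragment. O1 is its carbonyl oxygen, and S2 is a thiol sulfur carrying the former H9. O1-C4 rises to a double bond, and C4-S2 drops to a single bond.

The second product, `[CH2:6]=[C:9](C)c1ccc(F)cc1`, is an alkene with a para-fluorophenyl ring and a methyl group on C9 and a methylene end at C6. C9-C6 rises to a double bond, and this alkene has no stereocentre.

At the transition state, the reacting atoms form a ring of six atoms: H9, S2, C4, O1, C6 and C9.

Electronic energies in the gas phase are used throughout; each reaction energy is taken between the separate, relaxed molecules of the two sides; the two levels differ in how the energy is computed, not in the structures: the geometries are those of B3LYP-D3(BJ)/def2-SVP. At B3LYP-D3(BJ)/def2-SVP this step's reaction energy is 12.8 kcal/mol; at B3LYP-D3(BJ)/def2-TZVP it is 7.2 kcal/mol; the shift is -5.6 kcal/mol. Among the 148 steps counted for this class, the shift has its median at -5.9 kcal/mol; -7.3 kcal/mol to -5.0 kcal/mol holds eight of ten; this step, one of those counted, lies inside that span. For a further step in this class, the estimate of the reaction energy at B3LYP-D3(BJ)/def2-TZVP is the value at B3LYP-D3(BJ)/def2-SVP less 5.9 kcal/mol, give or take 1.4 kcal/mol, that span's farthest reach from its median; it is the shift's spread that the margin measures: how near either level comes to the true value is another matter. On this step: 12.8 kcal/mol less 5.9 kcal/mol gives 6.9 kcal/mol; the value computed at B3LYP-D3(BJ)/def2-TZVP is 7.2 kcal/mol; the two values lie 0.3 kcal/mol apart, inside the margin.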